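`FC(F)(F)[C:5]([CH:7]=[CH2:9])=[O:3].C1CO[CH:8]=[CH:4]C1`

The trifluoromethyl group stands on C5, the carbonyl carbon, and a ring oxygen stands on C8 of the partner. The reaction as drawn is `FC(F)(F)[C:5]([CH:7]=[CH2:9])=[O:3].C1CO[CH:8]=[CH:4]C1>>FC(F)(F)[C:5]1=[CH:7][CH2:9][C@H:4]2CCCO[C@H:8]2[O:3]1`.

As drawn, from left to right, this step is a hetero-Diels-Alder reaction of a heterodiene with an alkene.

What is each molecule? The heterodiene `[CH2:9]=[CH:7][C:5](=[O:3])C(F)(F)F` is the chain O3, C5, C7, C9, with a double bond between O3 and C5 and another between C7 and the terminal methylene carbon C9. C5 carries the trifluoromethyl group and C7 one hydrogen. The alkene `[CH:4]1=[CH:8]OCCC1` is a six-membered ring of five carbons and one oxygen, with its double bond between C8 and C4 and methylene groups at the other three carbons. C8 carries the ring oxygen and one hydrogen; C4 carries one hydrogen and a ring methylene.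

Which bonds change? Two bonds form: C9-C4 joins the terminal carbon of the heterodiene to the alkene carbon with the ring methylene, and O3-C8 joins the carbonyl oxygen to the alkene carbon with the ring oxygen. C5-O3, C9-C7 and C4-C8 each drop to a single bond, and C7-C5 rises to a double bond.

What shape does the saddle point have? There the reacting atoms O3, C5, C7, C9, C4 and C8 form a ring of six atoms, and the transition state is endo.

What is new in the product `FC(F)(F)[C:5]1=[CH:7][CH2:9][C@H:4]2CCCO[C@H:8]2[O:3]1`? A new six-membered ring shares C4-C8 with the old ring and contains the double bond C7-C5. C8 now bears two oxygen atoms, C4 bears the methylene carbon C9, and both are stereocentres.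

Counted from the separated molecules: electronic energies, gas phase, geometries from B3LYP-D3(BJ)/def2-SVP throughout.

At M06-2X/def2-TZVP this step's barrier is 17.0 kcal/mol, at ωB97M-V/def2-TZVP 17.1 kcal/mol: a move by +0.1 kcal/mol.

The 153 steps of its class computed alike show +0.4 kcal/mol in the median for that change, eight of ten between 0.0 kcal/mol and +0.8 kcal/mol: this step lies inside that span.

Between M06-2X/def2-TZVP and ωB97M-V/def2-TZVP the class's median move is small, +0.4 kcal/mol: on a next step of this class computed alike it is the allowance that counts: 0.4 kcal/mol around the barrier at M06-2X/def2-TZVP with the median added, as in eight of ten or more of these steps.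

For this step the sum is 17.4 kcal/mol and the barrier at ωB97M-V/def2-TZVP 17.1 kcal/mol: 0.3 kcal/mol apart, within the allowance; without the median added the miss is 0.1 kcal/mol; this step is one of the 153 steps counted.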